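`C=CC[N+:9](=[CH2:4])[O-:2].CS(=O)(=O)[C:8](C)=[CH2:5]`

The forecaster thought of the methylsulfonyl group on C8 as soon as it saw `C=CC[N+:9](=[CH2:4])[O-:2].CS(=O)(=O)[C:8](C)=[CH2:5]>>C=CC[N:9]1[CH2:4][CH2:5][C@:8](C)(S(C)(=O)=O)[O:2]1`. It reasoned that this group would withdraw electrons strongly and lower the acceptor orbital of the alkene.

The step drawn here, read from left to right, is a 1,3-dipolar cycloaddition of a nitrone to an alkene. Partner A is `C=CC[N+:9](=[CH2:4])[O-:2]`, which bears O2, C4 and N9, and partner B is `[CH2:5]=[C:8](C)S(C)(=O)=O`, which bears C5 and C8. Reading the drawing for myself: C4-C5 forms, O2-C8 forms, C4-N9 drops to a single bond and C5-C8 drops to a single bond, so a ring of five atoms closes through N9. C8 ends up carrying the methyl group, the methylsulfonyl group and O2, while C5 stays a methylene end, now joined to C4.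

Next the forecaster expected the nitrone to act mainly as the electron donor. It reasoned that the main orbital interaction should run between C4 and C5. From that it concluded that C4-C5 should be clearly the shorter forming bond. O2-C8 should be noticeably longer, since it would form at a doubly substituted carbon and use what the forecaster mistook for the less polarized end of the dipole, though in a nitrone the oxygen is the more negative, nucleophilic end. The forecaster judged the alkene to be activated and the carbon end of the nitrone to be open. It expected these two features to keep the barrier down. The transition state should sit around the middle of the path, neither very early nor product-like.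

Now the calculation. What does the saddle point look like? It carries a single imaginary frequency of 406i cm-1. Along the path the bonds change in one stage. Of the stretching of the two forming bonds in the imaginary mode, C4-C5 makes up 74%, and of the stretching of the two forming bonds in the imaginary mode, O2-C8 makes up 26%.

Take the carbon-carbon contact: the optimised structure has a C4-C5 distance of 2.09 Å at the transition state. The forecast of 2.15 Å for C4-C5 proved 0.06 Å too long, which counts as a hit. Now the oxygen side, where the calculation places an O2-C8 distance of 2.17 Å. The forecast of 2.40 Å for O2-C8 proved 0.23 Å too long. At the other end of the path, in the ring, the same two contacts stand as a C4-C5 distance of 1.53 Å at the product end of the path and an O2-C8 distance of 1.41 Å.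

How far have the bonds come? A note on conventions: the charges are IAO charges and the bond orders are of Wiberg's kind, in the IAO basis, at B3LYP-D3(BJ)/def2-SVP. The new bonds carry a bond order of 0.45 for C4-C5 at the transition state and a bond order of 0.31 for O2-C8. Among the old bonds the saddle point has a bond order of 1.35 for C4-N9, a bond order of 1.48 for C5-C8 and a bond order of 1.22 for N9-O2. C4-C5 stands at 45% of its change in bond order, and O2-C8 stands at 32% of its change in bond order. The two forming bonds have made 38% of their change in bond order on average. The blind forecast that the transition state would be central does not hold: this is an early transition state.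

Charges next, each atom at the reactant end and then at the saddle point. O2 has -0.53 e on O2 at the reactant end of the path and -0.45 e on O2 at the transition state. C4 has -0.24 e on C4 at the reactant end of the path and -0.18 e on C4 at the transition state. C5 has -0.28 e on C5 at the reactant end of the path and -0.31 e on C5 at the transition state. C8 has -0.17 e on C8 at the reactant end of the path and -0.14 e on C8 at the transition state. Between the molecules, partner A has given up 0.03 e of charge at the transition state, and partner B has taken up 0.03 e of charge at the transition state.

And the frontier orbitals? Partner A has the HOMO of partner A at -6.1 eV at B3LYP-D3(BJ)/def2-SVP and the LUMO of partner A at -0.8 eV at B3LYP-D3(BJ)/def2-SVP. Partner B has the HOMO of partner B at -7.7 eV at B3LYP-D3(BJ)/def2-SVP and the LUMO of partner B at -1.0 eV at B3LYP-D3(BJ)/def2-SVP. Across the pair, the gap from the HOMO of partner A to the LUMO of partner B at B3LYP-D3(BJ)/def2-SVP, 5.2 eV, is smaller than the gap from the HOMO of partner B to the LUMO of partner A at B3LYP-D3(BJ)/def2-SVP, 6.9 eV.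

Energies come last. Unless something else is named, an energy here is an electronic energy at ωB97M-V/def2-TZVP on geometries from B3LYP-D3(BJ)/def2-SVP in the gas phase and a barrier is counted from the complex of the two partners. The transition state computed for this step is the exo one; the endo one lies lower in energy. Partner A pays an electronic distortion energy of partner A of 14.5 kcal/mol at B3LYP-D3(BJ)/def2-SVP in the gas phase. Partner B pays an electronic distortion energy of partner B of 12.6 kcal/mol at B3LYP-D3(BJ)/def2-SVP in the gas phase. Against those costs stands an electronic interaction energy of -26.8 kcal/mol between the two distorted partners at the transition state at B3LYP-D3(BJ)/def2-SVP in the gas phase. The whole step ends in a reaction energy that comes to -29.7 kcal/mol in electronic energy between the minima at the two ends of the path at ωB97M-V/def2-TZVP//B3LYP-D3(BJ)/def2-SVP in the gas phase. For the climb itself the calculation gives a barrier that comes to 16.5 kcal/mol in electronic energy above the complex of the two partners at ωB97M-V/def2-TZVP//B3LYP-D3(BJ)/def2-SVP in the gas phase. The blind forecast of 12.5 kcal/mol for the barrier in electronic energy above the complex of the two partners at ωB97M-V/def2-TZVP//B3LYP-D3(BJ)/def2-SVP in the gas phase proved 4.0 kcal/mol too low.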